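Two carbonyl groups sit in one molecule here, and the reacting atoms lie on them or right next to them: `CC1(C[C:2](C)=[O:7])C[CH2:5][C:4]1=O>>CC12C[C:2](C)([O:7][C:4]1=O)[CH2:5]C2`. What changes in this step is this: a carbon-carbon bond forms, a carbon-oxygen bond forms, a carbon-carbon bond breaks and a carbon-oxygen double bond becomes a single bond; the class of this step holds steps that start from one molecule, taken from two public data sets and computed anew, that share one pattern of such changes with it. For the class it counts which bonds change and which of them share an atom, nothing else in the molecule; no member has more than 10 non-hydrogen atoms.

What is the reactant? It is a cyclobutanone, a four-membered ring with its ketone carbon at C4. On one side of C4 stands the ring methylene C5. On the other side stands an unlabelled ring carbon that bears a methyl group and a side chain. That chain is a methylene linked to a second ketone carbon, C2. What does C2 carry? It has a methyl group, the chain methylene and a double bond to O7.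

Which bonds change? C5-C4 breaks, so the four-membered ring opens. C2-C5 forms, and C5 is now bound to the carbon that held the side-chain carbonyl group. C2-O7 drops to a single bond, and C4-O7 forms. At the saddle point, the reacting atoms C2, C5, C4 and O7 form a ring of four atoms.

And what do you get? You get a bicyclic lactone. Its five-membered lactone ring runs through C2, O7, C4, the methyl-bearing ring carbon and the chain methylene. A second five-membered ring, all carbon, holds the new C2-C5 bond. C2 now bears four single bonds, and C4 is the carbonyl carbon of the lactone.

Electronic energies in the gas phase, barriers from the minimum at the reactant end of the path; both levels on geometries from B3LYP-D3(BJ)/def2-SVP. -1.6 kcal/mol: by so much this step's barrier moves from B3LYP/def2-SVP, 67.7 kcal/mol, to B3LYP-D3(BJ)/def2-SVP, 66.1 kcal/mol. Its class, 119 steps computed alike, has a median of -0.1 kcal/mol for that change, with eight of ten from -1.0 kcal/mol to +0.4 kcal/mol: this step lies under the lower end of that span. The class's median move, -0.1 kcal/mol, is small: what counts on a next step of this class computed alike is the allowance: the barrier at B3LYP/def2-SVP with the median added came within 0.9 kcal/mol of the barrier at B3LYP-D3(BJ)/def2-SVP in eight of ten or more of these steps. On this step itself the barrier at B3LYP/def2-SVP lies 1.6 kcal/mol from the one at B3LYP-D3(BJ)/def2-SVP; the median added brings it to 67.6 kcal/mol, 1.5 kcal/mol away: outside the allowance. This step is itself among the 119 steps counted.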